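All four paths start from the same two molecules, the dipole `COC(=O)C[N+:4](=[CH2:8])[O-:2]` and the alkene `O=[N+]([O-])[CH:9]=[CH2:1]`. In the dipole, C8 is doubly bonded to the middle atom N4, which bears the positive formal charge, while O2 on N4 bears the negative one. The ester group stands on the methylene carbon attached to N4. In the alkene, C9 carries the nitro group and C1 is the unsubstituted methylene end. Each end of the dipole has to find one end of the alkene, and this can happen in two ways. One pairing, drawn as `COC(=O)C[N+:4](=[CH2:8])[O-:2].O=[N+]([O-])[CH:9]=[CH2:1]>>COC(=O)C[N:4]1[CH2:8][C@@H:9]([N+](=O)[O-])[CH2:1][O:2]1`, forms C8-C9 and O2-C1. Its product `COC(=O)C[N:4]1[CH2:8][C@@H:9]([N+](=O)[O-])[CH2:1][O:2]1` has a five-membered ring of O2, N4, C8, C9 and C1, with the nitro group on C9, the atom between C8 and C1. The other pairing, `COC(=O)C[N+:4](=[CH2:8])[O-:2].O=[N+]([O-])[CH:9]=[CH2:1]>>COC(=O)C[N:4]1[CH2:8][CH2:1][C@@H:9]([N+](=O)[O-])[O:2]1`, forms C8-C1 and O2-C9. Its product `COC(=O)C[N:4]1[CH2:8][CH2:1][C@@H:9]([N+](=O)[O-])[O:2]1` has the ring O2, N4, C8, C1 and C9, with the nitro group on the ring carbon bonded to O2. In both pairings C8-N4 drops to a single bond, and C9-C1 drops to a single bond as well. Each pairing comes in an endo and an exo form, named with the nitro group as the reference group, and the four paths take their names from these two choices. At every transition state the reacting atoms form a ring of five atoms.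

Three questions are open. How far has each new bond come at each transition state? How high is each barrier? Do the paths part by pairing, by endo and exo, or by both?

By bond order is meant the Wiberg bond order in the IAO basis, at B3LYP-D3(BJ)/def2-SVP. The optimised transition state of the endo form of the pairing that joins C9 to C8 has C8-C9 at 2.27 Å and O2-C1 at 1.94 Å at the transition state of the endo substituted carbon at carbon path. Of its two new bonds, C8-C9 has made 31% of its change in bond order, and O2-C1 has made 44% of its change in bond order. For the energies, here the level is ωB97M-V/def2-TZVP//B3LYP-D3(BJ)/def2-SVP in the gas phase, energies are told in electronic energy and a barrier is measured from the separated molecules, save where something else is named. In the calculation this path has a barrier of 2.7 kcal/mol in electronic energy above the separated molecules at ωB97M-V/def2-TZVP//B3LYP-D3(BJ)/def2-SVP in the gas phase on the endo substituted carbon at carbon path.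

Its exo form shows C8-C9 at 2.30 Å and O2-C1 at 1.95 Å at the transition state of the exo substituted carbon at carbon path. Of the new bonds, C8-C9 has made 31% of its change in bond order, and O2-C1 has made 43% of its change in bond order. The computed path comes to a barrier of 4.9 kcal/mol in electronic energy above the separated molecules at ωB97M-V/def2-TZVP//B3LYP-D3(BJ)/def2-SVP in the gas phase on the exo substituted carbon at carbon path.

Now the pairing that joins C9 to O2. Its endo transition state has C8-C1 at 2.04 Å and O2-C9 at 2.25 Å at the transition state of the endo substituted carbon at oxygen path. Of these two bonds, C8-C1 has made 46% of its change in bond order, and O2-C9 has made 23% of its change in bond order. This path shows a barrier of 3.7 kcal/mol in electronic energy above the separated molecules at ωB97M-V/def2-TZVP//B3LYP-D3(BJ)/def2-SVP in the gas phase on the endo substituted carbon at oxygen path.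

The exo form has C8-C1 at 2.03 Å and O2-C9 at 2.25 Å at the transition state of the exo substituted carbon at oxygen path. Here C8-C1 has made 46% of its change in bond order, and O2-C9 has made 24% of its change in bond order. The calculation assigns this path a barrier of 4.6 kcal/mol in electronic energy above the separated molecules at ωB97M-V/def2-TZVP//B3LYP-D3(BJ)/def2-SVP in the gas phase on the exo substituted carbon at oxygen path.

Now the four barriers side by side. The series spans a range of 2.2 kcal/mol between the lowest and the highest value of the barrier in electronic energy above the separated molecules at ωB97M-V/def2-TZVP//B3LYP-D3(BJ)/def2-SVP in the gas phase in the series. Between the two endo paths, the barrier in electronic energy above the separated molecules at ωB97M-V/def2-TZVP//B3LYP-D3(BJ)/def2-SVP in the gas phase of the endo substituted carbon at carbon path and that of the endo substituted carbon at oxygen path lie 0.9 kcal/mol apart, which counts as about the same. The endo substituted carbon at carbon path and the endo substituted carbon at oxygen path lie too close to name a winner. Within the pairing that joins C9 to C8, from the endo substituted carbon at carbon path to the exo substituted carbon at carbon path the barrier in electronic energy above the separated molecules at ωB97M-V/def2-TZVP//B3LYP-D3(BJ)/def2-SVP in the gas phase goes up by 2.2 kcal/mol, from 2.7 kcal/mol to 4.9 kcal/mol. Across the two exo paths, the barrier in electronic energy above the separated molecules at ωB97M-V/def2-TZVP//B3LYP-D3(BJ)/def2-SVP in the gas phase on the exo substituted carbon at oxygen path, 4.6 kcal/mol, and that on the exo substituted carbon at carbon path, 4.9 kcal/mol, are about the same.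

What do the transition states themselves show? Which new bond has come further where C9 meets O2? C8-C1 is further along than O2-C9 at the transition state of the endo substituted carbon at oxygen path. Likewise, at the transition state of the exo substituted carbon at oxygen path, C8-C1 is further along than O2-C9. Where on the way to the products do these structures stand? The transition state is early in all four paths.

How do the products of the two pairings compare? The relaxed ring compounds stand in rising order of the reaction energy in electronic energy between the separate, relaxed molecules of the two sides at ωB97M-V/def2-TZVP//B3LYP-D3(BJ)/def2-SVP in the gas phase: the endo substituted carbon at oxygen path, -42.7 kcal/mol, and the exo substituted carbon at oxygen path, -42.6 kcal/mol, about the same; the endo substituted carbon at carbon path, -37.2 kcal/mol, and the exo substituted carbon at carbon path, -37.2 kcal/mol, about the same.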